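`COC(=O)[C:6]([CH2:4][CH2:8][CH:5]=[CH2:9])=[CH2:3]`

The ester group sits on C6, and I fix on that. Here is the step as drawn: `COC(=O)[C:6]([CH2:4][CH2:8][CH:5]=[CH2:9])=[CH2:3]>>COC(=O)[C:6](=[CH2:4])[CH2:3][CH2:9][CH:5]=[CH2:8]`. C6 has a double bond to C3 and a single bond to C4. C4 is joined to C8. C8 is joined to C5. C5 has a double bond to C9. So the six reacting carbons run C3, C6, C4, C8, C5, C9 in a chain. The ester group is the only group on that chain. C9-C3 forms. C8-C4 breaks. C5-C8 rises to a double bond. C4-C6 rises to a double bond. C9-C5 drops to a single bond. C6-C3 drops to a single bond. Without the labels, each side is `C=CCCC(=C)C(=O)OC`. The step drawn here, read from left to right, is a Cope rearrangement. The calculation has these six atoms in a ring at the saddle point, a boat.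

Next, what the structures alone would suggest. The forecaster reasoned that a step between two identical structures should have a profile symmetric about the transition state. It expected the ester group on C6 to lower the barrier somewhat. The forecaster reasoned that the boat shape would cost an unfavourable interaction. It guessed the value of the barrier from that cost. The forecaster expected one concerted passage with no intermediate. It reasoned that C8-C4 and C9-C3 would have equal lengths at the saddle point, so that neither would change earlier than the other. The forecaster concluded that the transition state should lie midway. It thought the ester group would break the symmetry only slightly and would impose no second stage.

Now I stop expecting and walk the path from the reactant end. Energies are given in electronic energy at B3LYP-D3(BJ)/def2-SVP in the gas phase, unless something else is named, and a barrier is counted from the minimum at the reactant end of the path. The charges are IAO charges and the bond orders are of Wiberg's kind, in the IAO basis. I watch C9-C3 and C8-C4, the two bonds that matter to me. 3% into the stretch of the path in which the bonds change, the electronic energy at B3LYP-D3(BJ)/def2-SVP in the gas phase stands at 17.5 kcal/mol above the minimum at the reactant end of the path; C9-C3 is 2.59 Å long (bond order 0.05), C8-C4 is 1.64 Å long (0.92).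

Where does the transition state lie? The transition state lies at 50% of the stretch of the path in which the bonds change. The blind forecast that the transition state would be central holds: the two forming and breaking bonds have made 50% of their change in bond order at the transition state, on average: by that measure (under 40% early, over 60% late) it is central; where it lies on the way, in per cent of the stretch, is another measure. The blind forecast that the path would run in one stage holds: the path runs in one stage.

At what point is each bond half changed? C8-C4 is half changed at 46% of the stretch of the path in which the bonds change, and C9-C3 is half changed at 54% of that stretch. And the sequence of C9-C3 and C8-C4? The blind forecast that the two bonds would change together along the path has the numbers leaning against it: they put C8-C4 ahead, though not by enough on every measure for a firm call.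

How high is the saddle point? The calculation gives a 44.2 kcal/mol barrier in electronic energy above the minimum at the reactant end of the path at ωB97M-V/def2-TZVP//B3LYP-D3(BJ)/def2-SVP in the gas phase. The path's own figure is a 38.3 kcal/mol barrier in electronic energy above the minimum at the reactant end of the path at B3LYP-D3(BJ)/def2-SVP in the gas phase. The blind forecast of 40.0 kcal/mol for the barrier in electronic energy above the minimum at the reactant end of the path at B3LYP-D3(BJ)/def2-SVP in the gas phase came out 1.7 kcal/mol too high, which counts as a hit.

On the other side of the saddle point I check C9-C3 and C8-C4 again. 77% into the stretch of the path in which the bonds change, the electronic energy at B3LYP-D3(BJ)/def2-SVP in the gas phase stands at 28.8 kcal/mol above the minimum at the reactant end of the path; C9-C3 is 1.85 Å long (bond order 0.79), C8-C4 is 2.41 Å long (0.13). At 77% of that stretch the path is not yet at its end: the energy there lies 28.3 kcal/mol above the minimum at the product end of the path. Last comes a reaction energy in electronic energy between the minima at the two ends of the path at B3LYP-D3(BJ)/def2-SVP in the gas phase that comes to 0.5 kcal/mol.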